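The groups at the reacting atoms can be read straight off the reaction as drawn: `CC(=O)[C:3]([C:6](C)=[O:9])=[C:1]=[O:2].C[C:4](C(F)(F)F)=[O:8]>>CC(=O)[C:3]1=[C:6](C)[O:9][C@:4](C)(C(F)(F)F)[O:8][C:1]1=[O:2]`. As drawn, from left to right, this step is a [4+2] cycloaddition of an alpha-oxoketene with a carbonyl compound to a 1,3-dioxin-4-one.

What does the ketene carry? In `CC(=O)[C:3]([C:6](C)=[O:9])=[C:1]=[O:2]`, C1 is the ketene carbon that bears O2 and no further group, and it is joined to C3 by a double bond. C3 bears two acetyl groups. One of them is labelled: its carbonyl carbon is C6, which carries a methyl group and the carbonyl oxygen O9. The other acetyl group stays unlabelled, and none of its bonds changes.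

What does the second molecule bring? `C[C:4](C(F)(F)F)=[O:8]` is a ketone. Its carbonyl carbon C4 carries a methyl group and a trifluoromethyl group, and its carbonyl oxygen is O8.

Which bonds are new? Two bonds form, and each joins one molecule to the other. O9-C4 is a new bond from the acetyl oxygen to the ketone carbon. C1-O8 is a new bond from the ketone oxygen to the ketene carbon.

What becomes of the double bonds? In the ketone, C4-O8 drops to a single bond. In the acetyl group, O9-C6 drops to a single bond, and C6-C3 rises to a double bond. In the ketene unit, C3-C1 drops to a single bond.

What is new in `CC(=O)[C:3]1=[C:6](C)[O:9][C@:4](C)(C(F)(F)F)[O:8][C:1]1=[O:2]`? The two new bonds close a six-membered ring of C3, C6, O9, C4, O8 and C1. C4 now bears both ring oxygens beside its methyl and trifluoromethyl groups, and C1 now bears O8 as well as its carbonyl oxygen O2.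

Gas phase, electronic energies, barriers from the complex of the two partners; the geometries come from B3LYP-D3(BJ)/def2-SVP. Counted from the separated molecules this step's barrier at M06-2X/def2-TZVP is 6.0 kcal/mol: the two first bind to a complex 6.8 kcal/mol below them, and it is from that complex that the climb to the saddle point starts; so the barriers here count from it. This step's barrier reads 12.8 kcal/mol at M06-2X/def2-TZVP and 11.6 kcal/mol at ωB97M-V/def2-TZVP, a move by -1.2 kcal/mol. The 248 steps of its class computed alike show -1.1 kcal/mol in the median for that change, eight of ten between -1.5 kcal/mol and -0.7 kcal/mol: this step lies inside that span. For a next step of this class computed alike: add the class's median to the barrier at M06-2X/def2-TZVP and allow for 0.4 kcal/mol: in eight of ten or more of these steps the sum lay that near the barrier at ωB97M-V/def2-TZVP. For this step too the sum came within the allowance: 11.7 kcal/mol, 0.1 kcal/mol from its barrier at ωB97M-V/def2-TZVP; with nothing added the two barriers lie 1.2 kcal/mol apart; this step is itself among the 248 steps counted.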